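How far does the barrier of this step depend on the kind of calculation behind it, and what do I allow for on a next step of its class?

Let us begin with the groups on the reacting atoms. In the reactant, `COC(OC)[CH2:9][CH2:6][S@:5](C)=[O:1]`, S5 carries a methyl group and the oxygen O1, and its third substituent is the methylene carbon C6. The sulfur is drawn with a defined configuration. C6 is joined to a second methylene carbon, C9, and H9 is one of the two hydrogens on C9. The remaining neighbour of C9 is an unlabelled acetal carbon, which bears two methoxy groups and one hydrogen.

Written out in full, the reaction is `COC(OC)[CH2:9][CH2:6][S@:5](C)=[O:1]>>COC(OC)[CH:9]=[CH2:6].C[S:5][OH:1]`. As drawn, from left to right, this step is a sulfoxide syn elimination.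

Now follow the named atoms from left to right. H9 passes from C9 to O1: H9-C9 breaks and the new bond H9-O1 forms. C6-S5 breaks in the same step, S5-O1 drops to a single bond, and C9-C6 rises to a double bond. One molecule becomes two. In `[CH2:6]=[CH:9]C(OC)OC` the new feature is the double bond between C9 and C6: C6 is now a methylene end, and C9 bears one hydrogen and the acetal carbon. In `C[S:5][OH:1]` the new feature is the hydroxyl group on sulfur: S5 keeps its methyl group and O1, and O1 now bears the former H9. The methyl group on S5 and the two methoxy groups stay as they were drawn in the reactant.

The geometries come from B3LYP-D3(BJ)/def2-SVP; the barriers, electronic energies in the gas phase, count from the reactant at its lowest located minimum. At B3LYP-D3(BJ)/def2-SVP this step's barrier is 22.4 kcal/mol, at ωB97M-V/def2-TZVP 34.5 kcal/mol: a move by +12.1 kcal/mol. In its class, 35 steps computed alike, the same change comes to +12.0 kcal/mol in the median and to between +10.6 kcal/mol and +13.9 kcal/mol in eight of ten: this step lies inside that span. In eight of ten or more of these steps the class's median, added to the barrier at B3LYP-D3(BJ)/def2-SVP, gave the barrier at ωB97M-V/def2-TZVP to within 1.9 kcal/mol: on a next step of the class computed alike allow for that much. This step's own sum, 34.4 kcal/mol, misses its barrier at ωB97M-V/def2-TZVP by 0.1 kcal/mol: within the allowance; taken as it is, the barrier at B3LYP-D3(BJ)/def2-SVP misses that at ωB97M-V/def2-TZVP by 12.1 kcal/mol; this step is one of the 35 steps counted.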